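Let us begin with what sits on the reacting atoms. In `C[CH:9]=[N+:3]=[N-:5]` the diazo carbon C9 carries a methyl group and one hydrogen, and it is joined to N3, which is joined to the terminal nitrogen N5. In `[CH:1]#[C:4]CC(=O)OC` the triple bond runs from C1, which carries a hydrogen, to C4, which carries a methylene group, and that methylene group holds the ester group. We write the step out in full: `C[CH:9]=[N+:3]=[N-:5].COC(=O)C[C:4]#[CH:1]>>COC(=O)C[C:4]1=[CH:1][N:5]=[N:3][C@@H:9]1C`.

The step drawn here, read from left to right, is a 1,3-dipolar cycloaddition of a diazo compound to an alkyne.

Two bonds form, C9-C4 and N5-C1, and at the transition state the reacting atoms make a ring of five atoms.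

The forecaster reasoned that the alkyne would be only weakly activated, since its ester group acted by a mild inductive pull from one carbon away. The forecaster thought that the methyl group on C9 would help the attack and add some cost at the forming carbon-carbon bond. The forecaster concluded that these effects should set the height of the barrier. The forecaster reasoned that the trade of pi bonds for new sigma bonds would release energy, and it thought that the nature of the new ring would temper the gain.

Unless something else is named, barriers are counted from the separated molecules and given in electronic energy, in the gas phase, at ωB97M-V/def2-TZVP//B3LYP-D3(BJ)/def2-SVP.

For this saddle point the calculation arrives at a 13.1 kcal/mol barrier in electronic energy above the separated molecules at ωB97M-V/def2-TZVP//B3LYP-D3(BJ)/def2-SVP in the gas phase. As to the height of the climb, the blind forecast of 15.0 kcal/mol for the barrier in electronic energy above the separated molecules at ωB97M-V/def2-TZVP//B3LYP-D3(BJ)/def2-SVP in the gas phase came out 1.9 kcal/mol too high, which counts as a hit.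

Now we walk through the kinds of energy, one at a time. Next in line comes a 14.8 kcal/mol barrier in electronic energy with zero-point energy above the separated molecules at ωB97M-V/def2-TZVP//B3LYP-D3(BJ)/def2-SVP in the gas phase. Then we write down a 14.1 kcal/mol barrier in enthalpy above the separated molecules at ωB97M-V/def2-TZVP//B3LYP-D3(BJ)/def2-SVP in the gas phase. In free energy the saddle point carries a 27.6 kcal/mol barrier in free energy (harmonic, 1 atm) above the separated molecules at ωB97M-V/def2-TZVP//B3LYP-D3(BJ)/def2-SVP in the gas phase. The treatment of the low modes brings us to a 28.0 kcal/mol barrier in free energy (low modes after Grimme, 1 atm) above the separated molecules at ωB97M-V/def2-TZVP//B3LYP-D3(BJ)/def2-SVP in the gas phase.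

The standard state is the reference at which each species is counted, and for dissolved molecules the convention is a fixed molar concentration in place of a fixed gas pressure.

That change of reference leads us to a 25.7 kcal/mol barrier in free energy (harmonic, 1 M) above the separated molecules at ωB97M-V/def2-TZVP//B3LYP-D3(BJ)/def2-SVP in the gas phase. Our final entry from this zero is a 26.1 kcal/mol barrier in free energy (low modes after Grimme, 1 M) above the separated molecules at ωB97M-V/def2-TZVP//B3LYP-D3(BJ)/def2-SVP in the gas phase.

So far every count has started from the separated molecules. The reactant end of the path is a minimum, the complex of the two partners, and it serves as a starting point of its own. From there the calculation has a 17.9 kcal/mol barrier in electronic energy above the complex of the two partners at ωB97M-V/def2-TZVP//B3LYP-D3(BJ)/def2-SVP in the gas phase. On the same zero we also write a 19.9 kcal/mol barrier in free energy (low modes after Grimme, 1 M) above the complex of the two partners at ωB97M-V/def2-TZVP//B3LYP-D3(BJ)/def2-SVP in the gas phase.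

One more question remains about the zeros: how far apart do they lie? Counted from the complex of the two partners the barrier in electronic energy at B3LYP-D3(BJ)/def2-SVP in the gas phase is 6.5 kcal/mol higher than counted from the separated molecules. The depth of the complex is no sharp number here: in a double-zeta basis close partners borrow each other's basis functions, and that lowers both the complex and the transition state by a few kcal/mol against the separated molecules.

Where does the step lead? We turn to the far end of the path. The geometry method reports a reaction energy of -52.5 kcal/mol in electronic energy between the minima at the two ends of the path at B3LYP-D3(BJ)/def2-SVP in the gas phase. The calculation then has a reaction energy of -56.1 kcal/mol in electronic energy between the minima at the two ends of the path at ωB97M-V/def2-TZVP//B3LYP-D3(BJ)/def2-SVP in the gas phase. The two sides also show a reaction energy of -60.9 kcal/mol in electronic energy between the separate, relaxed molecules of the two sides at ωB97M-V/def2-TZVP//B3LYP-D3(BJ)/def2-SVP in the gas phase. The blind forecast of -45.0 kcal/mol for the reaction energy in electronic energy between the separate, relaxed molecules of the two sides at ωB97M-V/def2-TZVP//B3LYP-D3(BJ)/def2-SVP in the gas phase came out 15.9 kcal/mol too high.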